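`NC(=O)/[C:3](=[CH:1]\CCCC[CH:9]=[CH2:4])[CH:5]=[CH2:8]`

Read this substrate the way you would read any other before planning a reaction. C3 carries the primary amide group. It is joined to C1 by a double bond and to C5 by a single bond, and C5 is doubly bonded to the end carbon C8. C1 carries a chain of four methylene groups, and that chain ends at C9, which is doubly bonded to the end carbon C4. The step as drawn is `NC(=O)/[C:3](=[CH:1]\CCCC[CH:9]=[CH2:4])[CH:5]=[CH2:8]>>NC(=O)[C:3]1=[CH:5][CH2:8][CH2:4][C@H:9]2CCCC[C@H:1]21`.

As drawn, from left to right, this step is an intramolecular Diels-Alder reaction.

Two bonds form, C1-C9 and C8-C4. C3-C5 rises to a double bond, while C1-C3, C5-C8 and C9-C4 each drop to a single bond. The drawn product holds two fused six-membered rings. The path followed here runs through a cis transition state.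

The forecaster reasoned that the amide group on C3 would polarise the diene and make C8 its electron-rich end. The forecaster expected C8-C4 to change before C1-C9 because C1-C9 would join two substituted internal carbons on a short tether. A single stage should carry both bonds through one saddle point with no intermediate. The forecaster judged that the barrier would be set by a modestly activated diene, an unactivated alkene and the cost of the tether in a cis transition state. The forecaster pictured a central transition state with both forming bonds still long.

Now for the calculation. For its energies, here the level is B3LYP-D3(BJ)/def2-SVP in the gas phase, energies are told in electronic energy and a barrier is measured from the minimum at the reactant end of the path, save where something else is named. For its bonds, by bond order is meant the Wiberg bond order in the IAO basis.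

Take C1-C9 and C8-C4 as the two bonds to watch. The point at 4% of the stretch of the path in which the bonds change has an electronic energy at B3LYP-D3(BJ)/def2-SVP in the gas phase of 10.3 kcal/mol above the minimum at the reactant end of the path, with 2.74 Å for C1-C9 (bond order 0.05), 2.66 Å for C8-C4 (0.06).

Where does the transition state lie? The transition state lies at 46% of the stretch of the path in which the bonds change. The blind forecast that the transition state would be central does not hold: the two forming bonds have made 36% of their change in bond order at the transition state, on average: by that measure (under 40% early, over 60% late) it is early; where it lies on the way, in per cent of the stretch, is another measure.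

How high is the saddle point? The climb to it comes out as a 25.9 kcal/mol barrier in electronic energy above the minimum at the reactant end of the path at ωB97M-V/def2-TZVP//B3LYP-D3(BJ)/def2-SVP in the gas phase. On the path itself the climb is a 20.3 kcal/mol barrier in electronic energy above the minimum at the reactant end of the path at B3LYP-D3(BJ)/def2-SVP in the gas phase. The blind forecast of 27.0 kcal/mol for the barrier in electronic energy above the minimum at the reactant end of the path at B3LYP-D3(BJ)/def2-SVP in the gas phase lies 6.7 kcal/mol over the calculated value.

Do C1-C9 and C8-C4 change together or one after the other? The blind forecast that C8-C4 would change before C1-C9 along the path stays open: the calculation does not settle it. C1-C9 is half changed at 57% of the stretch of the path in which the bonds change, and C8-C4 is half changed at 52% of that stretch. The blind forecast that the path would run in one stage holds: along the path the bonds change in one stage.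

Back to C1-C9 and C8-C4 once more. The point at 98% of the stretch of the path in which the bonds change has an electronic energy at B3LYP-D3(BJ)/def2-SVP in the gas phase of 20.3 kcal/mol below the minimum at the reactant end of the path, with 1.79 Å for C1-C9 (bond order 0.89), 1.61 Å for C8-C4 (0.96).

The point at 98% of that stretch is not the path's end: its energy stands 13.3 kcal/mol above the minimum at the product end of the path. The step has a reaction energy of -33.6 kcal/mol in electronic energy between the minima at the two ends of the path at B3LYP-D3(BJ)/def2-SVP in the gas phase.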